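`O[C@@H:1]1[CH:2]=[CH:3][CH2:7][CH2:4][CH2:6]1`

Let us start with the bonds. Three single bonds of the ring have to go: C6-C4 breaks, C1-C2 breaks, and C7-C3 breaks. We draw the starting material as `O[C@@H:1]1[CH:2]=[CH:3][CH2:7][CH2:4][CH2:6]1`, a six-membered carbon ring with a hydroxyl group on C1 and a double bond between C2 and C3. Every second bond around the ring is cut, so the ring falls apart into three two-carbon fragments. C4 and C7 leave as `C=C`, C2 and C3 leave as `C#C`, and C1 and C6, with the hydroxyl group still on C1, leave as `C=CO`.

What happens to the three bonds that stay? C1-C6 rises to a double bond, and C4-C7 rises to a double bond as well. The bond between C3 and C2, drawn double in the ring, is drawn triple in the fragment. At the saddle point the reacting atoms form a ring of six atoms, the six carbons we have just gone round.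

Now we have to agree on our bookkeeping, and we write it in the corner of the board: barriers are counted from the minimum at the reactant end of the path; unless something else is named they are given in electronic energy, in the gas phase, at B3LYP-D3(BJ)/def2-SVP. The saddle point and the minima on both sides of it were located at that level, and every other level is a single point on those structures.

Two questions go up on the board. How high is the climb for cutting three carbon-carbon bonds in the same step? And how much does that number move when we change the functional and the basis set while the structures stay as they are?

For the height of the climb, the calculation gives the following: with the saddle point and the minima on both sides kept as optimised at B3LYP-D3(BJ)/def2-SVP, the barrier in electronic energy above the minimum at the reactant end of the path in the gas phase comes to 130.2 kcal/mol at B3LYP/def2-SVP, 132.3 kcal/mol at M06-2X/def2-TZVP and 130.6 kcal/mol at B3LYP-D3(BJ)/def2-SVP.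

Next we turn to the energy between the two ends of the path. At the geometry's own level we find a reaction energy of 82.8 kcal/mol in electronic energy between the minima at the two ends of the path at B3LYP-D3(BJ)/def2-SVP in the gas phase. Leaving out the correction term, the calculation gives a reaction energy of 78.0 kcal/mol in electronic energy between the minima at the two ends of the path at B3LYP/def2-SVP//B3LYP-D3(BJ)/def2-SVP in the gas phase. With the other functional we get a reaction energy of 80.1 kcal/mol in electronic energy between the minima at the two ends of the path at M06-2X/def2-TZVP//B3LYP-D3(BJ)/def2-SVP in the gas phase.

That leaves the shifts of the barrier against the geometry's own level, taken in the same order. As for the plain functional, going from B3LYP-D3(BJ)/def2-SVP to B3LYP/def2-SVP//B3LYP-D3(BJ)/def2-SVP, in electronic energy in the gas phase, moves the barrier, counted from the minimum at the reactant end of the path, by 0.4 kcal/mol, which counts as about the same. As for the second functional, going from B3LYP-D3(BJ)/def2-SVP to M06-2X/def2-TZVP//B3LYP-D3(BJ)/def2-SVP, in electronic energy in the gas phase, raises the barrier, counted from the minimum at the reactant end of the path, by 1.7 kcal/mol.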